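The question is which bonds have to be made and broken in `CN=[C:9]=[N:1]C.O=[N+]([O-])c1cccc([C:3](=[O:4])[OH:8])c1>>C/N=[C:9](/[NH:1]C)[O:4][C:3](c1cccc([N+](=O)[O-])c1)=[O:8]`, between which named atoms, and what stands at those atoms on each side as drawn.

As drawn, from left to right, this step is an addition of a carboxylic acid to a carbodiimide over a ring of six, giving the O-acylisourea.

Two bonds have to be made, N1-H8 and C9-O4, and one has to be broken, O8-H8. H8 passes from O8 to N1.

The left side holds two molecules. The first is the carbodiimide, in which C9 is joined by double bonds to two nitrogens, N1 and an unlabelled one, and each nitrogen carries a methyl group. The second is the carboxylic acid. Its C3 stands on a benzene ring and bears O4 by a double bond and O8 by a single bond, with H8 on O8. A nitro group, drawn with a positive nitrogen and a negative oxygen, stands on the same ring, meta to C3.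

The right side holds one molecule, the O-acylisourea. Its C9 has three neighbours: N1, O4 and the unlabelled nitrogen, which is joined to C9 by a double bond and bears a methyl group. N1-C9 drops to a single bond, and N1 carries a methyl group and the former H8. O4 now links C9 to C3, and O4-C3 drops to a single bond. C3-O8 rises to a double bond, and O8 has no hydrogen on the product side.

Reaction energies are differences between the separate, relaxed molecules of the two sides; the energies are electronic, in the gas phase; one set of geometries, optimised at B3LYP-D3(BJ)/def2-SVP, serves both levels.

This step's reaction energy reads -20.7 kcal/mol at B3LYP-D3(BJ)/def2-SVP and -14.7 kcal/mol at B3LYP-D3(BJ)/def2-TZVP, a shift of +6.0 kcal/mol.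

Among the 49 steps counted for this class, the shift has a median of +6.5 kcal/mol, eight of ten from +6.1 kcal/mol to +7.3 kcal/mol; among those counted, this step lies under that span.

On a further step of the class, the reaction energy at B3LYP-D3(BJ)/def2-TZVP is estimated as the one at B3LYP-D3(BJ)/def2-SVP plus 6.5 kcal/mol, give or take 0.8 kcal/mol, as far as that span reaches from the median; what the margin covers is the shift's spread among the counted steps, not the error of either level.

Applied to this step, the rule turns -20.7 kcal/mol into -14.2 kcal/mol (plus 6.5 kcal/mol); the calculation at B3LYP-D3(BJ)/def2-TZVP has -14.7 kcal/mol; 0.5 kcal/mol apart, inside the margin; a step beyond the span's end nearer the median can still lie inside the margin, which is the span's longer side.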